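Which groups sit on the reacting atoms? In the drawn reaction, `C1CC1[N+:3](=[CH2:6])[O-:7].C[C:4]#[C:8]C1OCCO1>>C[C:4]1=[C:8](C2OCCO2)[O:7][N:3](C2CC2)[CH2:6]1`, N3 carries a cyclopropyl ring and is double-bonded to the methylene end C6. N3 also holds the positive formal charge and O7 the negative one. On the triple bond, C4 carries a methyl group and C8 carries a cyclic acetal group.

The step drawn here, read from left to right, is a 1,3-dipolar cycloaddition of a nitrone to an alkyne.

Which bonds must change? C6-C4 forms and O7-C8 forms, in the same step. C6-N3 drops to a single bond, and C4-C8 is drawn as a double bond in the product. The new ring holds C4, C8, O7, N3 and C6.

How high should the barrier be? The forecaster expected no strong electronic push toward a low barrier because neither substituent conjugated strongly with the triple bond. The forecaster expected alkynes to be somewhat less reactive toward nitrones than comparably substituted alkenes. The forecaster reasoned that substituents on both alkyne carbons would raise the barrier further. Starting from the weakly bound complex should add a little to the barrier.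

And how far downhill should the step run? It reasoned that the step should be strongly downhill because the product kept a double bond and the triple bond was relatively weak per bond.

Unless something else is named, barriers are counted from the complex of the two partners and given in electronic energy, in the gas phase, at ωB97M-V/def2-TZVP//B3LYP-D3(BJ)/def2-SVP.

So what is the climb to the saddle point? The calculation gives a barrier of 18.7 kcal/mol in electronic energy above the complex of the two partners at ωB97M-V/def2-TZVP//B3LYP-D3(BJ)/def2-SVP in the gas phase. The blind forecast of 17.0 kcal/mol for the barrier in electronic energy above the complex of the two partners at ωB97M-V/def2-TZVP//B3LYP-D3(BJ)/def2-SVP in the gas phase was 1.7 kcal/mol too low, which counts as a hit.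

What do the vibrations do to that number? Zero-point energy is the vibrational energy that a molecule keeps even at absolute zero. With it included, the saddle point sits at a barrier of 19.4 kcal/mol in electronic energy with zero-point energy above the complex of the two partners at ωB97M-V/def2-TZVP//B3LYP-D3(BJ)/def2-SVP in the gas phase.

Enthalpy comes next, with a barrier of 18.2 kcal/mol in enthalpy above the complex of the two partners at ωB97M-V/def2-TZVP//B3LYP-D3(BJ)/def2-SVP in the gas phase.

What of free energy? The harmonic treatment brings a barrier of 22.9 kcal/mol in free energy (harmonic, 1 atm) above the complex of the two partners at ωB97M-V/def2-TZVP//B3LYP-D3(BJ)/def2-SVP in the gas phase. The treatment of the low modes then leads to a barrier of 21.2 kcal/mol in free energy (low modes after Grimme, 1 atm) above the complex of the two partners at ωB97M-V/def2-TZVP//B3LYP-D3(BJ)/def2-SVP in the gas phase. At the other standard state, the calculation has a barrier of 21.2 kcal/mol in free energy (low modes after Grimme, 1 M) above the complex of the two partners at ωB97M-V/def2-TZVP//B3LYP-D3(BJ)/def2-SVP in the gas phase.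

What happens when the geometries stay and the level of theory changes? The barrier in electronic energy above the complex of the two partners in the gas phase, always with the saddle point and the minima on both sides as optimised at B3LYP-D3(BJ)/def2-SVP, comes to 15.6 kcal/mol at B3LYP-D3(BJ)/def2-SVP, 17.5 kcal/mol at B3LYP/6-31G(d), 20.0 kcal/mol at M06-2X/def2-TZVP, 17.6 kcal/mol at ωB97X-D/def2-SVP and 18.7 kcal/mol at ωB97M-V/def2-TZVP.

What does a surrounding solvent do? Two solvents stand in the calculation. For the first, at B3LYP-D3(BJ)/def2-SVP, in electronic energy, the SMD (solvation model based on density) continuum model of acetonitrile in place of the gas phase raises the barrier, counted from the complex of the two partners, by 1.6 kcal/mol. For the second, at B3LYP-D3(BJ)/def2-SVP, in electronic energy, the SMD (solvation model based on density) continuum model of toluene in place of the gas phase moves the barrier, counted from the complex of the two partners, by 0.9 kcal/mol: the two values count as about the same.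

Where does the step lead? The geometry's own level has a reaction energy that comes to -40.1 kcal/mol in electronic energy between the minima at the two ends of the path at B3LYP-D3(BJ)/def2-SVP in the gas phase. The path ends with a reaction energy that comes to -42.8 kcal/mol in electronic energy between the minima at the two ends of the path at ωB97M-V/def2-TZVP//B3LYP-D3(BJ)/def2-SVP in the gas phase. The blind forecast of -45.0 kcal/mol for the reaction energy in electronic energy between the minima at the two ends of the path at ωB97M-V/def2-TZVP//B3LYP-D3(BJ)/def2-SVP in the gas phase was 2.2 kcal/mol too low.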